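Question: for the rearrangement `[H]/[N:7]=[CH:9]/[O:3][CH2:8][CH:1]=[O:2]>>[O:2]([NH:7][CH:9]=[O:3])[CH:1]=[CH2:8]`, what would one forecast from the structures alone for the barrier, for the lengths of the two changing sigma bonds and for the position of the transition state, and what does the calculation give on each point?

The forecaster could see the two drawn structures, the list of bonds that change, the method and the medium. It could see no energy, no distance and no bond order. The reactant `[H]/[N:7]=[CH:9]/[O:3][CH2:8][CH:1]=[O:2]` is an open chain that runs from N7 through C9, O3, C8 and C1 to O2. In the product `[CH2:8]=[CH:1][O:2][NH:7][CH:9]=[O:3]` the chain is joined differently. N7-O2 forms between the two ends of the chain. O3-C8 breaks in its middle. N7-C9 drops to a single bond and C9-O3 rises to a double bond. C8-C1 rises to a double bond and C1-O2 drops to a single bond. The reacting atoms form a ring of six atoms at the transition state.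

The forecaster reasoned that the new bond between two heteroatoms with lone pairs should be weak. It thought that repulsion between those lone pairs would leave the forming bond with little to offer as the two ends approach. The forecaster judged the breaking bond from oxygen to a saturated carbon to be fairly strong. It expected the new carbonyl group at C9 to make up for this, so that the step should come out roughly thermoneutral. The forecaster concluded that the barrier should lie above those of ordinary rearrangements of this type and below the cost of a homolytic cleavage. It inferred that a step with so even a balance would have a central transition state. The forecaster pictured the two partial bonds as stretched to about the same distance, and it expected them to be of comparable order.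

Now the calculation, beginning with the geometry of the saddle point. The optimised structure carries a single imaginary frequency of 407i cm-1, and the question for each bond is where it stands there. The forming bond comes out with N7-O2 at 1.95 Å at the transition state, to be set beside N7-O2 at 1.38 Å at the product end of the path. On this distance, the blind forecast of 2.00 Å for N7-O2 at the transition state came out 0.05 Å too long, which counts as a hit. The breaking bond starts with O3-C8 at 1.42 Å at the reactant end of the path, and the saddle point has O3-C8 at 2.30 Å at the transition state. The forecast of 1.98 Å for O3-C8 came out 0.32 Å too short.

The motion along the imaginary mode involves both bonds: N7-O2 makes up 55% of the stretching of the two forming and breaking bonds in the imaginary mode, and O3-C8 makes up 45% of the stretching of the two forming and breaking bonds in the imaginary mode.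

Next comes the question of how high the saddle point lies. A word on conventions: what follows is electronic energy at B3LYP-D3(BJ)/def2-SVP in the gas phase wherever nothing else is named, with each barrier counted from the minimum at the reactant end of the path. Single points with two further functionals on the same geometries give a barrier of 82.5 kcal/mol in electronic energy above the minimum at the reactant end of the path at M06-2X/def2-TZVP//B3LYP-D3(BJ)/def2-SVP in the gas phase and a barrier of 79.6 kcal/mol in electronic energy above the minimum at the reactant end of the path at ωB97M-V/def2-TZVP//B3LYP-D3(BJ)/def2-SVP in the gas phase. The two ends of the path are separated by a reaction energy in electronic energy between the minima at the two ends of the path at B3LYP-D3(BJ)/def2-SVP in the gas phase that comes to 33.0 kcal/mol. At this level the step is more uphill than the roughly thermoneutral one that the forecaster expected. At the level of the geometry itself the computed structure stands at a barrier of 69.4 kcal/mol in electronic energy above the minimum at the reactant end of the path at B3LYP-D3(BJ)/def2-SVP in the gas phase. As to the height, the blind forecast of 38.0 kcal/mol for the barrier in electronic energy above the minimum at the reactant end of the path at B3LYP-D3(BJ)/def2-SVP in the gas phase came out 31.4 kcal/mol too low.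

What remains is how far the bonds have come at the saddle point. For this part, bond orders are Wiberg bond orders in the IAO basis and charges are IAO charges. The two sigma bonds show an N7-O2 bond order of 0.43 at the transition state and an O3-C8 bond order of 0.21. These lie further apart than the comparable orders that the forecaster expected. Counted as progress, N7-O2 has covered 43% of the way to its product bond order, while O3-C8 has covered 78% of the way to its product bond order. The four bonds of the chain that change their order show an N7-C9 bond order of 1.38, a C9-O3 bond order of 1.58 and a C8-C1 bond order of 1.48, and the fourth has a C1-O2 bond order of 1.43. Over the whole path, along the path the bonds change in one stage, and along the path O3-C8 changes before N7-O2. The calculation assigns a synchronicity of 0.71 at the transition state. For the two sigma bonds as a pair, on average the two forming and breaking bonds stand at 60% of their change in bond order at the transition state. Concerning the position of the saddle point along the path, the blind forecast that the transition state would be central does not hold: the transition state is late.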